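`CO[B:8](OC)[CH2:5][C:7](C(C)(C)C)=[O:1]`

B8-O1 has to form and B8-C5 has to break, and you read both off this reaction: `CO[B:8](OC)[CH2:5][C:7](C(C)(C)C)=[O:1]>>CO[B:8](OC)[O:1][C:7](C(C)(C)C)=[CH2:5]`. As drawn, from left to right, this step is a 1,3-shift of boron from carbon to oxygen in an alpha-boryl ketone. What do you have on the left? A ketone. C7 carries the carbonyl oxygen O1, a tert-butyl group through its quaternary carbon, and the methylene carbon C5. C5 bears two hydrogens and is joined to C7 on one side and to boron, B8, on the other. What does B8 carry? Three atoms: C5 and the oxygens of two methoxy groups. O1 is bonded to C7 alone, by a double bond. The neighbour on the other side of C7 is that quaternary carbon, which bears three methyl groups and no hydrogen. Is there a ring or a formal charge to reckon with? Both molecules are neutral and acyclic. Which bonds change between the labelled atoms? B8-O1 forms, which gives boron three oxygens: O1 and the two methoxy oxygens. B8-C5 breaks. C5-C7 rises to a double bond, and C5 stands as a terminal methylene with its two hydrogens. C7-O1 drops to a single bond, and O1 stands between C7 and B8. The two methoxy groups and the tert-butyl group stand unchanged in both structures.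

Barriers from the reactant at its lowest located minimum, in electronic energy, in the gas phase, on geometries optimised at B3LYP-D3(BJ)/def2-SVP. This step's barrier is 28.3 kcal/mol at B3LYP-D3(BJ)/def2-SVP and 29.4 kcal/mol at B3LYP-D3(BJ)/def2-TZVP: it moves by +1.1 kcal/mol. Of its class 41 steps are computed alike: for them that move has a median of +1.4 kcal/mol, and eight of ten lie between +0.7 kcal/mol and +1.7 kcal/mol: this step lies inside that span. Add the class's median to a barrier at B3LYP-D3(BJ)/def2-SVP: in eight of ten or more of these steps the sum lay within 0.7 kcal/mol of the barrier at B3LYP-D3(BJ)/def2-TZVP; on a next step of the class allow for as much. For this step the sum is 29.7 kcal/mol and the barrier at B3LYP-D3(BJ)/def2-TZVP 29.4 kcal/mol: 0.3 kcal/mol apart, within the allowance; taken as it is, the barrier at B3LYP-D3(BJ)/def2-SVP misses that at B3LYP-D3(BJ)/def2-TZVP by 1.1 kcal/mol; this step is itself among the 41 steps counted.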